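On the board we have `[H]/N=C(/N[CH2:9]C)[C:3]#[N:6]>>C[C@H:9]1NC([NH-])=[C+:3][NH:6]1`. Of the two atoms of the cyano group, the carbon and the nitrogen, which one sees its charge turn negative by the largest amount on the way to the transition state?

As drawn, the reactant is an open chain: an amidine carbon that bears an imino group, a cyano group and an ethylamino group. The product is a five-membered ring. N6-H9 forms, C9-N6 forms and C9-H9 breaks.

Atom by atom, the IAO charge, at B3LYP-D3(BJ)/def2-SVP, in e at the reactant end of the path, then at the transition state, then at the product end: C3 0.08, -0.09, -0.22; N6 -0.20, -0.29, -0.19; H9 0.14, 0.31, 0.27; C9 -0.13, -0.12, 0.09.

C3 is the carbon of the nitrile group, and on the way to the transition state C3 has become more negative by 0.17 e: the largest such shift among the named atoms. We see on the drawing that C3 sits next to N6, one end of the closing bond C9-N6, and lies elsewhere in the molecule than the bond C9-H9. H9 is a hydrogen of the methylene group of the ethyl chain, and the largest shift toward positive charge among the named atoms on the way to the transition state is H9's: 0.17 e. Of the whole shift in charge on the named atoms about half lies before the transition state.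

The Wiberg bond orders (IAO basis, at B3LYP-D3(BJ)/def2-SVP) of the bonds that change among the named atoms, again at the reactant end of the path, the transition state and the product end: N6-H9 0.00, 0.85, 0.89; C9-N6 0.00, 0.36, 0.93; C9-H9 0.94, 0.03, 0.00; C3-N6 2.86, 2.11, 1.65. As drawn, the imino C=N also drops to a single bond, and the bond from the amidine carbon to C3 rises to a double bond.

C9 is the methylene carbon between the amino nitrogen and the methyl group, N6 is the nitrogen of the nitrile group, and of the bonds that form or break, C9-H9, which breaks, has come furthest at the transition state, 97% of its change in bond order, and C9-N6, which forms, least, 38%. Over the bonds that form or break (N6-H9, C9-N6 and C9-H9), and not over those that only change their order, the synchronicity at the transition state comes to 0.75; at 1 all of them would have gone through the same share of their change in bond order.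

For this passage of H9 from C9 to N6 with closure of the ring, the calculation gives us a barrier of 89.2 kcal/mol in electronic energy above the minimum at the reactant end of the path at ωB97M-V/def2-TZVP//B3LYP-D3(BJ)/def2-SVP in the gas phase.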